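A forecaster looking at `CC(C)(C)OC(=O)[CH:6]=[N+:4]=[N-:1].FC(F)(F)C[C:8]#[CH:5]>>CC(C)(C)OC(=O)[C@H:6]1[N:4]=[N:1][CH:5]=[C:8]1CC(F)(F)F` would start from the diazo carbon C6 with its ester group. The step drawn here, read from left to right, is a 1,3-dipolar cycloaddition of a diazo compound to an alkyne. Partner A is `CC(C)(C)OC(=O)[CH:6]=[N+:4]=[N-:1]`, which bears N1, N4 and C6, and partner B is `[CH:5]#[C:8]CC(F)(F)F`, which bears C5 and C8.

In partner A the ester group and one hydrogen stand on C6, which is doubly bonded to N4, and N4 is bonded in turn to the terminal nitrogen N1. N4 carries a formal positive charge and N1 a formal negative one. In partner B the triple bond joins C8 to the terminal carbon C5, and C8 also bears a methylene group that leads on to the trifluoromethyl group. Two bonds form: C6-C8 and N1-C5. Each joins an end of the chain C6, N4, N1 to an end of the unit C8, C5, and together they close a ring of five atoms in the product `CC(C)(C)OC(=O)[C@H:6]1[N:4]=[N:1][CH:5]=[C:8]1CC(F)(F)F`. In that ring C6-N4 drops to a single bond, and C8 and C5 are joined by a double bond where partner B has a triple one. N4 and N1 are joined by a double bond. The ester group stays on C6, the trifluoroethyl chain stays on C8, and C5 keeps its hydrogen.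

From the structures alone the forecaster reasoned that the ester group should lower the frontier orbitals of the dipole. It reasoned that C6 would be the nucleophilic end toward the alkyne and that N1 would be the electrophilic end. The alkyne was thought to be a simple unactivated one. The forecaster thought the trifluoromethyl group would draw some electron density from the triple bond across the methylene group and would not conjugate with it. The forecaster judged that this weak activation and a moderately electron-poor dipole would give only a fair orbital match. The forecaster judged that the s-trans path would lose some stabilization and that the barrier should lie a little above the lowest conceivable one. For the lengths the forecaster argued that carbon-carbon overlap at the more substituted alkyne end would be the stronger interaction. It reasoned that the large coefficient on the diazo carbon should count in the same direction. It expected C6-C8 to be the shorter of the two distances at the transition state and N1-C5 the longer. The forecaster concluded that the transition state should lie early, since both forming bonds would still be long and the alkyne should keep its triple-bond character.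

The calculation connects the two sides directly: the path has a single stage. How high is the climb to the transition state? Unless the sentence names something else, read every energy as enthalpy at ωB97M-V/def2-TZVP on geometries from B3LYP-D3(BJ)/def2-SVP in the gas phase and every barrier as measured from the separated molecules. The computed profile has a barrier that comes to 18.2 kcal/mol above the separated molecules, in enthalpy at ωB97M-V/def2-TZVP//B3LYP-D3(BJ)/def2-SVP in the gas phase. The blind forecast of 19.0 kcal/mol for the barrier in enthalpy above the separated molecules at ωB97M-V/def2-TZVP//B3LYP-D3(BJ)/def2-SVP in the gas phase proved 0.8 kcal/mol too high, which counts as a hit. Where does the step end in energy? The two sides are separated by a -47.4 kcal/mol reaction energy between the separate, relaxed molecules of the two sides, in enthalpy at ωB97M-V/def2-TZVP//B3LYP-D3(BJ)/def2-SVP in the gas phase.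

How long are the forming bonds at the top of the climb? The optimised structure has C6-C8 at 2.27 Å at the transition state. The forecast of 2.25 Å for C6-C8 proved 0.02 Å too short, which counts as a hit. On the other forming bond it shows N1-C5 at 2.19 Å. The forecast of 2.50 Å for N1-C5 proved 0.31 Å too long. The expectation that C6-C8 would be the shorter of the two distances did not hold. For comparison, the path ends with C6-C8 at 1.50 Å at the product end of the path and N1-C5 at 1.43 Å.

What has happened to the bonding at that geometry? Here by bond order is meant the Wiberg bond order in the IAO basis, by charge the IAO charge, at B3LYP-D3(BJ)/def2-SVP. The bond order of C6-C8 at the transition state, 0.29, and that of N1-C5, 0.32, are about the same. Among the bonds of the two partners, the calculation has C6-N4 with a bond order of 1.26 at the transition state, C8-C5 with a bond order of 2.52 and N4-N1 with a bond order of 2.29. Which way does charge move between the molecules? In the computed structure partner A has given up 0.07 e of charge at the transition state, and partner B has taken up 0.07 e of charge at the transition state.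

How far have the new bonds come? C6-C8 has covered 29% of the way to its product bond order at the transition state, and N1-C5 has covered 28% of the way to its product bond order. Over the pair, the two forming bonds have made 29% of their change in bond order on average. C6-C8 and N1-C5 are about equally far along at the transition state. The blind forecast that the transition state would be early holds: this is an early transition state.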